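One group separates the two alkynes: `C#CCC(F)(F)F` carries a trifluoromethyl group where `C#CCF` carries a fluoro group. Each meets the same partner, `[CH2-][N+]#Cc1ccc(OC)cc1`. For the trifluoromethyl member the reaction as drawn is `COc1ccc([C:6]#[N+:8][CH2-:2])cc1.FC(F)(F)C[C:3]#[CH:9]>>COc1ccc([C:6]2=[N:8][CH2:2][C:3](CC(F)(F)F)=[CH:9]2)cc1`, and the fluoro member differs from it in that one group alone. Each product holds a five-membered ring with one nitrogen in it.

Two bonds form. C2, the methylene end of the partner, bonds to C3, and C6, the carbon bearing the methoxyphenyl ring, bonds to C9. C9-C3, triple in the alkyne, is drawn double in the product, and so is C6-N8, triple in the partner. The varied group stands on the methylene carbon attached to C3. It sits on no reacting atom; the carbon that bears it lies next to one.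

What does this change do to the barrier? Does it reach C2-C3, the new bond at the substituted alkyne carbon, or C6-C9, the new bond at the terminal one? And where does each step end?

Unless something else is named, an energy here is an electronic energy at ωB97M-V/def2-TZVP on geometries from B3LYP-D3(BJ)/def2-SVP in the gas phase, and a barrier is counted from the separated molecules. Across the pair, from the trifluoromethyl member to the fluoro member the barrier in electronic energy above the separated molecules at ωB97M-V/def2-TZVP//B3LYP-D3(BJ)/def2-SVP in the gas phase goes down by 1.9 kcal/mol, from 7.3 kcal/mol to 5.4 kcal/mol.

The two saddle points can now be read bond by bond. By bond order is meant the Wiberg bond order in the IAO basis, by charge the IAO charge, at B3LYP-D3(BJ)/def2-SVP. How far has C2-C3, the bond nearest the group, come in the trifluoromethyl member, measured against C6-C9? The calculation finds that C2-C3 and C6-C9 are about equally far along at the transition state of the trifluoromethyl member. As for the position along the path, the transition state is early in both members.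

How do the members compare in these bonds and in the four carbons that carry them? Set side by side, the two members are about the same in the share of its change in bond order that C6-C9 has made, the share of its change in bond order that C2-C3 has made, the charge on C6, the charge on C2, the charge on C9 and the charge on C3, all at the transition state.

Where does each step end? For the finished rings, the reaction energy in electronic energy between the separate, relaxed molecules of the two sides at ωB97M-V/def2-TZVP//B3LYP-D3(BJ)/def2-SVP in the gas phase for the trifluoromethyl member, -97.3 kcal/mol, and that for the fluoro member, -98.0 kcal/mol, are about the same.

The two barriers also stand side by side on the method that gave the geometries: the barrier in electronic energy above the separated molecules at B3LYP-D3(BJ)/def2-SVP in the gas phase for the trifluoromethyl member, 4.5 kcal/mol, is higher than that for the fluoro member, 2.4 kcal/mol.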